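In `C1CC1[N+:5](=[CH2:7])[O-:1].CN(C)C(=O)[C:4]#[CH:2]>>CN(C)C(=O)[C:4]1=[CH:2][O:1][N:5](C2CC2)[CH2:7]1` two bonds have to be made, C7-C4 and O1-C2. On the drawn structures, C7-N5 drops to a single bond, and the triple bond C4-C2 ends as a double bond. C7 is the methylene end of `[CH2:7]=[N+:5]([O-:1])C1CC1` and O1 is its oxygen. The alkyne `[CH:2]#[C:4]C(=O)N(C)C` offers C4, which carries the dimethylamide group, and the terminal C2. The product is a five-membered ring of C4, C2, O1, N5 and C7, with the cyclopropyl group still on N5.

As drawn, from left to right, this step is a 1,3-dipolar cycloaddition of a nitrone to an alkyne.

Anyone planning this reaction has two open questions. How high is the barrier to making those two bonds? And how much does that number depend on the level of theory it is quoted at?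

The saddle point and the minima on both sides were optimised once, at B3LYP-D3(BJ)/def2-SVP, and every other level here is a single point on those structures. The level is B3LYP-D3(BJ)/def2-SVP in the gas phase, the energies are given in electronic energy and a barrier is counted from the separated molecules, unless something else is named. At the saddle point the reacting atoms form a ring of five atoms. The step has a barrier of 5.2 kcal/mol at B3LYP-D3(BJ)/def2-SVP in the gas phase, in electronic energy, above the separated molecules. The product side comes out with a reaction energy of -53.1 kcal/mol at B3LYP-D3(BJ)/def2-SVP in the gas phase, in electronic energy, between the separate, relaxed molecules of the two sides.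

Now the same structures at other levels, one change at a time. Start by taking the dispersion term out of the energy. That leaves a barrier of 13.0 kcal/mol at B3LYP/def2-SVP//B3LYP-D3(BJ)/def2-SVP in the gas phase, in electronic energy, above the separated molecules. For the whole reaction the calculation gives a reaction energy of -47.4 kcal/mol at B3LYP/def2-SVP//B3LYP-D3(BJ)/def2-SVP in the gas phase, in electronic energy, between the separate, relaxed molecules of the two sides. At B3LYP-D3(BJ)/def2-SVP, in electronic energy, the D3(BJ) dispersion term lowers the barrier, counted from the separated molecules, by 7.8 kcal/mol.

Next the dispersion term goes back in and the basis set changes. The step now has a barrier of 4.7 kcal/mol at B3LYP-D3(BJ)/6-31G(d)//B3LYP-D3(BJ)/def2-SVP in the gas phase, in electronic energy, above the separated molecules. The reaction as a whole shows a reaction energy of -54.6 kcal/mol at B3LYP-D3(BJ)/6-31G(d)//B3LYP-D3(BJ)/def2-SVP in the gas phase, in electronic energy, between the separate, relaxed molecules of the two sides. Going from B3LYP-D3(BJ)/def2-SVP to B3LYP-D3(BJ)/6-31G(d)//B3LYP-D3(BJ)/def2-SVP, in electronic energy in the gas phase, moves the barrier, counted from the separated molecules, by 0.5 kcal/mol: the two values count as about the same.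

Then comes a different functional, taken through three basis sets in turn. With the first of them the step has a barrier of 7.3 kcal/mol at ωB97X-D/def2-SVP//B3LYP-D3(BJ)/def2-SVP in the gas phase, in electronic energy, above the separated molecules. Across the whole reaction stands a reaction energy of -58.3 kcal/mol at ωB97X-D/def2-SVP//B3LYP-D3(BJ)/def2-SVP in the gas phase, in electronic energy, between the separate, relaxed molecules of the two sides. Going from B3LYP-D3(BJ)/def2-SVP to ωB97X-D/def2-SVP//B3LYP-D3(BJ)/def2-SVP, in electronic energy in the gas phase, raises the barrier, counted from the separated molecules, by 2.1 kcal/mol.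

The second basis set brings a barrier of 10.5 kcal/mol at ωB97X-D/6-311+G(d,p)//B3LYP-D3(BJ)/def2-SVP in the gas phase, in electronic energy, above the separated molecules. Beside it stands a reaction energy of -52.0 kcal/mol at ωB97X-D/6-311+G(d,p)//B3LYP-D3(BJ)/def2-SVP in the gas phase, in electronic energy, between the separate, relaxed molecules of the two sides. Going from B3LYP-D3(BJ)/def2-SVP to ωB97X-D/6-311+G(d,p)//B3LYP-D3(BJ)/def2-SVP, in electronic energy in the gas phase, raises the barrier, counted from the separated molecules, by 5.3 kcal/mol.

The third brings a barrier of 11.7 kcal/mol at ωB97X-D/def2-TZVP//B3LYP-D3(BJ)/def2-SVP in the gas phase, in electronic energy, above the separated molecules. The two ends of the step are then separated by a reaction energy of -51.6 kcal/mol at ωB97X-D/def2-TZVP//B3LYP-D3(BJ)/def2-SVP in the gas phase, in electronic energy, between the separate, relaxed molecules of the two sides. Going from B3LYP-D3(BJ)/def2-SVP to ωB97X-D/def2-TZVP//B3LYP-D3(BJ)/def2-SVP, in electronic energy in the gas phase, raises the barrier, counted from the separated molecules, by 6.5 kcal/mol.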